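Notes to self on the pyrazole-forming step. What the forecaster could see: the two drawn reactants, the drawn product, the list of bonds that change, and the conditions asked about. What it could see nothing of: any length, bond order or energy from the calculation.

The reaction as drawn is `CC(C)(C)[C:4]#[N+:8][N-:9]C.Br[C:7]#[CH:2]>>CC(C)(C)[c:4]1[n:8][n:9](C)[cH:2][c:7]1Br`. Partner A is `C[N-:9][N+:8]#[C:4]C(C)(C)C`, which bears C4, N8 and N9, and partner B is `[CH:2]#[C:7]Br`, which bears C2 and C7. C4 carries the tert-butyl group, N9 carries a methyl group, C7 carries the bromine and C2 carries a hydrogen. C4-C7 forms and N9-C2 forms, so a five-membered ring closes.

The forecast in short. The forecaster reasoned that the tert-butyl group on C4 and the bromine on C7 are the two largest substituents and that this path brings them toward each other. It therefore expected the C4-C7 contact to be pushed out at the transition state, while the N9-C2 contact, with only a hydrogen and a methyl group nearby, could be somewhat tighter. Both contacts were expected to stay long against the final bonds. The forecaster argued that a path ending in so stable a ring should release a great deal of energy, and that the transition state should accordingly be early. For the barrier, the forecaster thought the electronic part would be small, and it reasoned that joining two free molecules into one ordered structure would add an entropic cost in free energy. It expected the meeting of the two large groups to add something further on top.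

Now the optimised saddle point, geometry before energies. The carbon-carbon contact comes out as C4-C7 at 2.45 Å at the transition state. The forecast of 2.35 Å for C4-C7 is 0.10 Å shorter than the calculated value and counts as a hit. For reference, the finished ring has C4-C7 at 1.43 Å at the product end of the path. The other contact is N9-C2 at 2.39 Å at the transition state. On that length, the forecast of 2.28 Å for N9-C2 is 0.11 Å shorter than the calculated value and counts as a hit. Its end value is N9-C2 at 1.36 Å at the product end of the path.

Next question: how far along are the bonds? A convention to fix beforehand: the charges are IAO charges and the bond orders are of Wiberg's kind, in the IAO basis, at B3LYP-D3(BJ)/def2-SVP. In those terms C4-C7 has covered 15% of the way to its product bond order at the transition state, and N9-C2 has covered 14% of the way to its product bond order. On average the two forming bonds stand at 14% of their change in bond order. As for where the saddle point sits on the path, the blind forecast that the transition state would be early holds: the transition state is early.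

Energies come at the end. Convention for these notes: the level is ωB97M-V/def2-TZVP//B3LYP-D3(BJ)/def2-SVP in the gas phase and the energies are given in free energy (harmonic, 1 atm), unless something else is named; a barrier is counted from the separated molecules. The computed end-to-end change is a reaction energy of -99.6 kcal/mol in free energy (harmonic, 1 atm) between the separate, relaxed molecules of the two sides at ωB97M-V/def2-TZVP//B3LYP-D3(BJ)/def2-SVP in the gas phase. Splitting the saddle point into its two parts, the calculation finds an electronic distortion energy of partner A of 7.2 kcal/mol at B3LYP-D3(BJ)/def2-SVP in the gas phase and an electronic distortion energy of partner B of 8.1 kcal/mol at B3LYP-D3(BJ)/def2-SVP in the gas phase. Against these stands an electronic interaction energy of -12.7 kcal/mol between the two distorted partners at the transition state at B3LYP-D3(BJ)/def2-SVP in the gas phase. The height itself is a barrier in free energy (harmonic, 1 atm) above the separated molecules at ωB97M-V/def2-TZVP//B3LYP-D3(BJ)/def2-SVP in the gas phase that comes to 18.9 kcal/mol. The blind forecast of 23.0 kcal/mol for the barrier in free energy (harmonic, 1 atm) above the separated molecules at ωB97M-V/def2-TZVP//B3LYP-D3(BJ)/def2-SVP in the gas phase lies 4.1 kcal/mol over the calculated value.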